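`CC(=O)[C:2]#[N+:3][N-:8]C.C1C[C:6](=[O:9])CCO1`

Two bonds have to be made in this step, C2-O9 and N8-C6, and none has to be broken outright: `CC(=O)[C:2]#[N+:3][N-:8]C.C1C[C:6](=[O:9])CCO1>>CC(=O)[C:2]1=[N:3][N:8](C)[C:6]2(CCOCC2)[O:9]1`. The step drawn here, read from left to right, is a 1,3-dipolar cycloaddition of a nitrile imine to a carbonyl group. The molecule on the left, `CC(=O)[C:2]#[N+:3][N-:8]C`, is an open chain. Its C2 carries the acetyl group and is drawn with a triple bond to N3, which bears the formal positive charge; N3 is joined by a single bond to N8, which bears the formal negative charge and the methyl group. The other molecule, `C1C[C:6](=[O:9])CCO1`, is a ketone: C6 is the carbonyl carbon, double-bonded to O9, and stands in a six-membered ring that also holds an ether oxygen. In `CC(=O)[C:2]1=[N:3][N:8](C)[C:6]2(CCOCC2)[O:9]1` the formal charges are gone. O9 now bridges C6 and C2, N8 carries C6 as well as its methyl group, and C2, N3, N8, C6 and O9 make up a new five-membered ring. C6 stays in the six-membered ring, so the two rings share this one atom. O9-C6 drops to a single bond, and C2-N3, triple on the left, is drawn double on the right.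

To follow these changes along the path, two conventions are needed. By bond order is meant the Wiberg bond order in the IAO basis. Further, energies are given in electronic energy at B3LYP-D3(BJ)/def2-SVP in the gas phase and a barrier is counted from the complex of the two partners, unless something else is named. The path runs in one stage. The contacts to look at are those of C2 with O9 and of N8 with C6. 3% into the stretch of the path in which the bonds change, the electronic energy at B3LYP-D3(BJ)/def2-SVP in the gas phase stands at 6.5 kcal/mol above the complex of the two partners; C2-O9 is 2.57 Å long (bond order 0.03), N8-C6 is 2.49 Å long (0.08).

Where along this stretch does the energy maximum stand? The transition state lies at 46% of the stretch of the path in which the bonds change. How high does it stand above the complex of the two partners? The calculation gives a barrier of 11.6 kcal/mol above the complex of the two partners, in electronic energy at B3LYP-D3(BJ)/def2-SVP in the gas phase. Beside it stands a barrier of 13.4 kcal/mol above the complex of the two partners, in electronic energy at ωB97M-V/def2-TZVP//B3LYP-D3(BJ)/def2-SVP in the gas phase. How far have the two forming bonds C2-O9 and N8-C6 come at that point, and is the transition state early or late? Early or late is judged here by the bond orders: on average the two forming bonds have come 25% of their way at the transition state (early under 40%, late over 60%), which makes it early; the place on the way, in per cent of the stretch, is a second measure.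

Past the transition state, the same two bonds are the ones to look at, C2-O9 and N8-C6. 97% into the stretch of the path in which the bonds change, the electronic energy at B3LYP-D3(BJ)/def2-SVP in the gas phase stands at 24.3 kcal/mol below the complex of the two partners; C2-O9 is 1.45 Å long (bond order 0.94), N8-C6 is 1.62 Å long (0.86). From the point at 97% of that stretch the energy has 15.9 kcal/mol yet to fall to the minimum at the product end of the path. For the step as a whole, the calculation finds a reaction energy that comes to -40.2 kcal/mol between the minima at the two ends of the path, in electronic energy at B3LYP-D3(BJ)/def2-SVP in the gas phase.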